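`C[Si](C)(C)[C:5]1=[CH:1]CCC[C@@H:2]1[N:3]=[N+:4]=[N-:7]`

The bonds to make and break here are N7-C1 and N3-C2, labelled on the drawn reaction: `C[Si](C)(C)[C:5]1=[CH:1]CCC[C@@H:2]1[N:3]=[N+:4]=[N-:7]>>C[Si](C)(C)[C:5]1=[CH:2]CCC[C@H:1]1[N:7]=[N+:4]=[N-:3]`. The step drawn here, read from left to right, is a [3,3]-sigmatropic shift of an allylic azide (Winstein rearrangement). The two sides of this step are mirror images of one molecule, which a drawing without stereo marks does not show: the step is degenerate. The reactant is a six-membered carbon ring with one ring double bond, C5-C1. C1 carries a single hydrogen, and C5 carries the trimethylsilyl group, a silicon atom with three methyl groups on it. The ring neighbour of C5 on its other side is C2, a stereocentre with one hydrogen and the azide group, attached through N3. Three methylene groups complete the ring between C2 and C1. The azide chain runs N3, N4, N7, with the formal positive charge on N4 and the formal negative charge on the end atom N7. In the step, N7-C1 forms and N3-C2 breaks; C5-C1 drops to a single bond and C2-C5 rises to a double bond. The product has its stereocentre at C1, which bears one hydrogen and the azide group through N7, and its formal negative charge on the end atom N3. Counted from the reactant at its lowest located minimum: electronic energies, gas phase, geometries from B3LYP-D3(BJ)/def2-SVP throughout. This step's barrier reads 26.1 kcal/mol at B3LYP/def2-SVP and 23.7 kcal/mol at B3LYP-D3(BJ)/def2-SVP, a move by -2.4 kcal/mol. The moves of 141 steps computed alike in its class have the median -2.5 kcal/mol; between -3.1 kcal/mol and -1.7 kcal/mol fall eight of ten moves: this step lies inside that span. The class's median added to the barrier at B3LYP/def2-SVP estimates the barrier at B3LYP-D3(BJ)/def2-SVP for a next step computed alike, 0.8 kcal/mol being the allowance: the sum lay that near in eight of ten or more of the steps counted. Taken as it is, this step's barrier at B3LYP/def2-SVP misses the one at B3LYP-D3(BJ)/def2-SVP by 2.4 kcal/mol; after the median is added the sum, 23.6 kcal/mol, stands 0.1 kcal/mol away, within the allowance. None of the 141 steps counted is this step.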